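Student: How do I get from the two drawn structures to a barrier, and to which of the ring bond and the new bond has come further at the saddle point?

Here is the problem as it is set. Take the rearrangement `[H]/N=[C:6]1\[O:7][C:5]1(NO)[CH2:4]C>>[H]/N=[C:6](\[C:5](NO)=[O:7])[CH2:4]C`. For the convention, what follows is electronic energy at B3LYP-D3/TZVP in the gas phase wherever nothing else is named, with each barrier counted from the reactant as the data set optimised it on its own. The energies are the RGD1 data set's own, at B3LYP-D3/TZVP; the set assigned the saddle point to this reaction with a trained classifier and reports no path followed from it at a DFT level; bond orders and charges are ours, at B3LYP-D3(BJ)/def2-SVP on the data set's geometries. How high is the barrier of this step, and which of C6-O7 and C4-C6 is further along at the transition state?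

Begin with what the drawing shows. In the reactant, C5, C6 and O7 make a three-membered ring. C6 carries an imine nitrogen outside the ring. C5 carries the hydroxylamino group and the ethyl group, which is attached through C4. In the product the ring is gone, O7 is the carbonyl oxygen on C5, and the ethyl group sits on C6. So the list of changes is short. C6-O7 breaks, C4-C5 breaks, and C4-C6 forms. C5-O7 rises to a double bond. The four reacting atoms C4, C5, C6 and O7 form a ring of four at the transition state.

Now, what kind of saddle point is this, and how high is it? The forecaster pictured an alkyl shift coupled to the opening of the small ring, with C4 bridging C5 and C6. It reasoned that opening the ring and making a carbonyl group next to nitrogen should put the product well below the reactant, and that this should ease the climb. The forecaster argued that the nitrogen on C5 could push toward C5 as C4 departs. Against this, the forecaster held that the imine carbon could only partly support a developing positive charge, and that ethyl should be an ordinary migrating group. For the geometry, it expected the old bond of C4 to be stretched and the new one to be longer still.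

On the height, the calculation gives a barrier of 41.4 kcal/mol in electronic energy at B3LYP-D3/TZVP in the gas phase (above the reactant as the data set optimised it on its own). Held against that, the blind forecast of 30.0 kcal/mol for the barrier in electronic energy at B3LYP-D3/TZVP in the gas phase (above the reactant as the data set optimised it on its own) came out 11.4 kcal/mol too low. For the two sides, the calculation gives a reaction energy of -41.5 kcal/mol in electronic energy at B3LYP-D3/TZVP in the gas phase (between the molecules of the two sides, each as the data set optimised it on its own). The way back then has a reverse barrier of 82.9 kcal/mol in electronic energy at B3LYP-D3/TZVP in the gas phase (above the product as the data set optimised it on its own).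

Next, the position of the migrating carbon. The saddle point shows lengths of 2.21 Å for C4-C6 and 1.85 Å for C4-C5 and 2.34 Å for C6-O7 at the transition state. For the new bond, the forecast of 2.10 Å for C4-C6 came out 0.11 Å too short, which counts as a hit. For the old bond, the forecast of 1.95 Å for C4-C5 came out 0.10 Å too long, which counts as a hit.

Lengths of different kinds of bond are awkward to set side by side, which is where bond orders help; by bond order is meant the Wiberg bond order in the IAO basis, by charge the IAO charge, at B3LYP-D3(BJ)/def2-SVP on the data set's geometries. On how far each of the two bonds in question has come: C6-O7 has made 84% of its change in bond order at the transition state, and C4-C6 has made 29% of its change in bond order. The oxygen's other bond shows a C5-O7 bond order of 1.42. That leaves the comparison asked for: at the transition state, C4-C6 is less advanced than C6-O7.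

Answer: a barrier of 41.4 kcal/mol in electronic energy at B3LYP-D3/TZVP in the gas phase (above the reactant as the data set optimised it on its own); C6-O7 further along than C4-C6 at the transition state.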